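Two small rings sharing one bond: the forecaster thought at once of a bicycle that should want to open. I follow that thought before I look at any number.

I start from `NC[C:1]12N[CH:4]1[CH:2]=[N:8]2`. C1 sits in a three-membered ring with the ring nitrogen that bears hydrogen and with C4. C1 also sits in a four-membered ring with C4, C2 and N8. The shared edge is C1-C4. The product is `NC[c:1]1[nH][cH:4][cH:2][n:8]1`, a single five-membered ring. So the step is simple to state: C1-C4 breaks, and the two small rings merge into one. The aminomethyl group hangs on C1 and keeps its bonds as drawn.

Now the forecaster's reasoning. It reasoned that the opening should release a great deal of energy. The forecaster thought the two small rings would be relieved at once, and that the electrons of the breaking bond would complete a sextet in the new ring. The forecaster judged the aminomethyl group to be a spectator. It reasoned that the lone pair on the neighbouring ring nitrogen could feed into the stretching bond. The forecaster argued that N8 would make the cleavage polar, and that this should ease the climb compared with an all-carbon relative. It thought that twisting the bridgehead groups outward would still cost something. From this a middling barrier was expected. The forecaster reasoned further that so much released energy should put the transition state early. The central bond was expected to be stretched yet still partly intact.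

I commit to that picture and turn to the calculation. Geometry is my starting point. The optimised reactant has a C1-C4 distance of 1.48 Å at the reactant end of the path. At the saddle point I find a C1-C4 distance of 1.82 Å at the transition state. On that length, the forecast of 1.95 Å for C1-C4 was 0.13 Å too long, which counts as a hit.

Next I ask what the path looks like. Here the path has a single stage. The reacting atoms C1 and C4 form a ring of three atoms with the bridging nitrogen at the saddle point.

Now the energies, and I need a convention for them: barriers are counted from the minimum at the reactant end of the path; unless something else is named they are given in electronic energy, in the gas phase, at ωB97M-V/def2-TZVP//B3LYP-D3(BJ)/def2-SVP. The far end of the path lies at a reaction energy of -77.6 kcal/mol in electronic energy between the minima at the two ends of the path at ωB97M-V/def2-TZVP//B3LYP-D3(BJ)/def2-SVP in the gas phase. How high is the climb? Two other functionals come in as a check. One gives a barrier of 20.6 kcal/mol in electronic energy above the minimum at the reactant end of the path at B3LYP-D3(BJ)/def2-SVP in the gas phase. Another gives a barrier of 21.9 kcal/mol in electronic energy above the minimum at the reactant end of the path at M06-2X/def2-TZVP//B3LYP-D3(BJ)/def2-SVP in the gas phase. The reference value is a barrier of 21.7 kcal/mol in electronic energy above the minimum at the reactant end of the path at ωB97M-V/def2-TZVP//B3LYP-D3(BJ)/def2-SVP in the gas phase. Set against this number, the blind forecast of 20.0 kcal/mol for the barrier in electronic energy above the minimum at the reactant end of the path at ωB97M-V/def2-TZVP//B3LYP-D3(BJ)/def2-SVP in the gas phase was 1.7 kcal/mol too low, which counts as a hit.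

Then the electrons. A note on terms: bond orders are Wiberg bond orders in the IAO basis and charges are IAO charges, at B3LYP-D3(BJ)/def2-SVP. I look at the two ends of the breaking bond. The reactant has C1 with a charge of 0.22 e at the reactant end of the path and C4 with a charge of -0.12 e. The saddle point has C1 with a charge of 0.43 e at the transition state and C4 with a charge of -0.26 e.

The bonds come next. For the breaking bond the calculation finds a bond order of 0.38 for C1-C4. Around the ring I read a bond order of 1.32 for C4-C2, a bond order of 1.42 for C2-N8 and a bond order of 1.09 for C1-N8. How far along is the central bond? By the computed count, C1-C4 has made 68% of its change in bond order. As for where the saddle point lies on the path, the blind forecast that the transition state would be early does not hold: this is a late transition state.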